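`[CH:1]#[N+:7][CH2-:8].c1ccc(C[CH:9]=[CH2:4])cc1>>c1ccc(C[C@H:9]2[CH:1]=[N:7][CH2:8][CH2:4]2)cc1`

`[CH:1]#[N+:7][CH2-:8].COC(=O)[CH:9]=[CH2:4]>>COC(=O)[C@@H:9]1[CH:1]=[N:7][CH2:8][CH2:4]1`

The two reactions shown share their class: either one, taken from left to right as drawn, is a 1,3-dipolar cycloaddition of a nitrile ylide to an alkene.

One group is swapped between the two reactions: a benzyl group in the benzyl member, a methoxycarbonyl group in the methoxycarbonyl member. On the left-hand side of each reaction stand two separate molecules. One is the nitrile ylide, an open chain of three atoms, C1, N7 and C8, with a triple bond at the C1 end, a positive formal charge on N7 and a negative one on C8. The other is the alkene, with a double bond between C9 and the terminal carbon C4. On the right-hand side stands one molecule, a five-membered ring of C1, N7, C8, C4 and C9, with no formal charges. Two bonds are new in both members: C1-C9 forms, and C8-C4 forms. C9-C4 drops to a single bond. The carbon-nitrogen triple bond of the ylide is a double bond in the ring. The swapped group stands directly on C9, an atom whose bonds change: on a carbon of the double bond at the left, and on the ring carbon bonded to C1 and C4 at the right.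

A difference of 1.0 kcal/mol or less is too close to call; above that, the lower reaction energy is the more negative or less positive one; structures are not part of the comparison: reactants and products are the gas-phase ones in both media; the level B3LYP-D3(BJ)/def2-SVP and electronic energy are common to the four reaction energies; right-hand side less left-hand side, taken between the separate, relaxed molecules of the two sides: that is either member's reaction energy.

For the reaction energy in the gas phase the calculation returns -70.6 kcal/mol for the benzyl member and -69.6 kcal/mol for the methoxycarbonyl member, 1.0 kcal/mol from each other: no lower member is named.

In a conductor-like polarizable continuum model of toluene the benzyl member shows a reaction energy of -70.5 kcal/mol, the methoxycarbonyl member one of -69.1 kcal/mol; the difference comes to 1.4 kcal/mol, and the lower value belongs to the benzyl member.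

On paper, the methoxycarbonyl member's reaction forwards and the benzyl member's backwards add up to an exchange, whose energy is the methoxycarbonyl member's reaction energy less the benzyl member's.

From the gas phase to the conductor-like model of toluene, +0.1 kcal/mol is the shift of the benzyl member's reaction energy and +0.5 kcal/mol that of the methoxycarbonyl member's: the difference goes from +1.0 kcal/mol to +1.4 kcal/mol, a change of 0.4 kcal/mol.

For 328 counted pairs from 315 reactions of the class, the median shift of a reaction energy is 0.3 kcal/mol in size, the median change of a difference 0.2 kcal/mol; eight in ten differences change by 0.3 kcal/mol or less; for the 225 pairs that can be ranked in the gas phase, the ranking in the conductor-like model of toluene is the same in 220, reversed in none and too close to call in 5; this pair is one of the pairs counted for the class.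

For one more pair from the class, the difference in the gas phase is kept as the estimate in the conductor-like model of toluene, with 0.3 kcal/mol either way covering eight cases out of ten; of the 225 ranked pairs the ranking survives in 220; for a single reaction energy the median shift is 0.3 kcal/mol: above a difference's 0.2 kcal/mol, yet under twice that; the accuracy of the continuum model is not what these counts test.

Carried over unchanged, this pair's difference would be off by 0.4 kcal/mol, outside the 0.3 kcal/mol allowed; and a ranking is possible in the conductor-like model of toluene (the benzyl member lower) but not in the gas phase.

How often such an estimate holds was counted on some computed cases of the class; for further cases it may hold less often.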